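Which bonds have to be made and broken in `C[C:5](C)=[N+:1]=[N-:9].C[C:4](C=O)=[CH2:8]>>C[C:5]1(C)[N:1]=[N:9][C@:4](C)(C=O)[CH2:8]1`? The step drawn here, read from left to right, is a 1,3-dipolar cycloaddition of a diazo compound to an alkene. Take the left side, where you have two molecules. `C[C:5](C)=[N+:1]=[N-:9]` is the diazo compound: C5 carries two methyl groups and is joined by a double bond to N1, N1 carries the formal plus charge, and N9, at the end of the chain, carries the formal minus charge. `[CH2:8]=[C:4](C)C=O` is the alkene: C8 is its methylene end, and C4, at the other end of the double bond, bears a methyl group and an aldehyde group. What does the right side hold? One molecule, `C[C:5]1(C)[CH2:8][C@@:4](C)(C=O)[N:9]=[N:1]1`. Which atoms do you join? You link the two ends of the diazo compound, C5 and N9, to the two carbons of the alkene. C5-C8 forms between the diazo carbon and the methylene end. N9-C4 forms between the terminal nitrogen and the substituted alkene carbon. Which double bonds are gone? C5-N1 drops to a single bond, and C8-C4 drops to a single bond. Neither nitrogen carries a formal charge on the product side. How large is the new ring? Count C5, N1, N9, C4 and C8: five atoms. C4 now holds four different groups, and the drawing gives it one definite configuration.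

Energies, geometries and harmonic frequencies alike come from B3LYP-D3(BJ)/def2-SVP, gas phase; each reaction energy is the difference between the separate, relaxed molecules of the two sides: what the product side has, less what the reactant side has; throughout this class two molecules become one; each species counts as an ideal gas at 1 atm, 298.15 K. A correction of +17.9 kcal/mol leads from this step's reaction energy of -32.2 kcal/mol in electronic energy to -14.3 kcal/mol in free energy. The entropy term alone comes to +15.0 kcal/mol: the product is one molecule where two moved and turned freely, and that motion is now vibration; zero-point energy and thermal enthalpy make up the other +2.9 kcal/mol of the correction. Over all 22,021 computed steps in which two molecules become one, whatever their class, none larger than 28 non-hydrogen atoms, the middle one of the corrections is +18.1 kcal/mol; four in five stay between +16.1 kcal/mol and +19.7 kcal/mol; for a similar step of a class not counted here: add 18.1 kcal/mol to its electronic reaction energy; margin 2.0 kcal/mol. The margin is too narrow for some kinds of joining, though, whose correction is only about 15 kcal/mol. Narrowed to this class (719 counted steps) the median correction is +18.4 kcal/mol and four in five fall between +17.2 kcal/mol and +19.5 kcal/mol; the step told here stands inside that range. The finer rule puts the reaction energy in free energy of a further step of the class at its electronic reaction energy plus 18.4 kcal/mol, margin 1.2 kcal/mol, as far as that range reaches from the median; the margins told here describe the correction's spread, not the reaction energy's accuracy. For this step the count of molecules alone leads to -14.1 kcal/mol, the calculation to -14.3 kcal/mol: a gap of 0.2 kcal/mol, inside the count's margin of 2.0 kcal/mol. The class's rule, worked likewise: -32.2 kcal/mol plus 18.4 kcal/mol gives -13.8 kcal/mol, 0.5 kcal/mol from the computed -14.3 kcal/mol, inside the class's margin of 1.2 kcal/mol; on this step the rule by the count of molecules is the closer of the two. This step's electronic reaction energy is better taken from ωB97M-V/def2-TZVP, which on the same geometries gives -39.9 kcal/mol.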